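`C[C:3]#[N+:6][N-:8]/[C:9](C)=[N:2]/c1ccncc1`

Which bonds have to be made and broken here, and is N2-C3 among them? Read the step from left to right: `C[C:3]#[N+:6][N-:8]/[C:9](C)=[N:2]/c1ccncc1>>C[c:3]1[n:6][n:8][c:9](C)[n:2]1-c1ccncc1`.

The step drawn here, read from left to right, is a ring closure of an N-imidoyl nitrile imine to a 4H-1,2,4-triazole.

What do you have on the left? An open chain: a methyl group on C3, C3 triple-bonded to N6, N6 joined to N8, N8 joined to C9, and C9 double-bonded to N2. The formal charges stand side by side, plus on N6 and minus on N8. C9 carries a methyl group too, and N2 carries a pyridine ring, attached through its carbon para to the ring nitrogen.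

What do you have on the right? A neutral molecule, built on a five-membered ring of three nitrogens and two carbons. Which bond is new? N2-C3 forms, and it is the one new bond, giving N2 three neighbours: C3, C9 and the pyridine carbon. What is broken? No pair of bonded atoms comes apart. C3-N6 is a triple bond on the left and a ring bond on the right. C9-N2 is a double bond on the left and a ring bond on the right. N8-C9, a single bond on the left, gains double-bond character.

Reaction energies are differences between the reactant and the product, each at its lowest located minimum; the energies are electronic, in the gas phase; only the level of the energy changes: the geometries are those of B3LYP-D3(BJ)/def2-SVP.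

From B3LYP-D3(BJ)/def2-SVP to B3LYP-D3(BJ)/def2-TZVP this step's reaction energy goes from -48.5 kcal/mol to -47.4 kcal/mol; the shift is +1.1 kcal/mol.

Over 33 counted steps of this class, the median shift is +1.2 kcal/mol, with eight of ten between +1.0 kcal/mol and +2.2 kcal/mol; among those counted, this step lies inside that span.

For a further step in this class, the estimate of the reaction energy at B3LYP-D3(BJ)/def2-TZVP is the value at B3LYP-D3(BJ)/def2-SVP plus 1.2 kcal/mol, allowing 1.0 kcal/mol (how far the span above reaches from its median); that margin is on the change of level alone.

On this step: -48.5 kcal/mol plus 1.2 kcal/mol gives -47.3 kcal/mol, where B3LYP-D3(BJ)/def2-TZVP gives -47.4 kcal/mol, 0.1 kcal/mol away, inside the margin. B3LYP-D3(BJ)/def2-TZVP puts this step's reaction energy too high: on the same geometries ωB97M-V/def2-TZVP gives -55.6 kcal/mol.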